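`CN(C)c1ccc([C@@H:8]2[CH:5]=[CH:7][CH2:1]2)cc1>>CN(C)c1ccc(/[CH:8]=[CH:5]/[CH:7]=[CH2:1])cc1`

`CC(C)(C)O[C@H:8]1[CH:5]=[CH:7][CH2:1]1>>CC(C)(C)O/[CH:8]=[CH:5]/[CH:7]=[CH2:1]`

The two reactions drawn here belong to one class: read from left to right, each is an electrocyclic ring opening of a cyclobutene.

The 4-(dimethylamino)phenyl member and the tert-butoxy member start from the same core, a cyclobutene: a four-membered carbon ring with one double bond. Going round the ring, C8 is bonded to C5, C5 to C7 through the double bond, C7 to C1, and C1 back to C8. C1 is a plain methylene carbon, and C8 holds one hydrogen and the substituent. The bond changes are the same in both members. C8-C1 breaks, and no new bond forms between atoms that were apart. C8-C5 rises to a double bond, C7-C1 rises to a double bond, and C5-C7 drops to a single bond. The one group that differs sits directly on C8, an atom of the bond that breaks. In the 4-(dimethylamino)phenyl member, C8 is bonded to a carbon of a benzene ring, and the ring carbon opposite carries the dimethylamino nitrogen. In the tert-butoxy member, C8 is bonded to an oxygen, which carries a tert-butyl group. Each product is an open chain of four carbons, running from C8 to C1, with a methylene end at C1 and the group still on C8.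

Either member's barrier starts from the reactant at its lowest located minimum; which barrier is the lower is said only for gaps over 1.0 kcal/mol; both kinds of energy rest on the geometries computed at B3LYP-D3(BJ)/def2-SVP, and the harmonic frequencies are computed there too; the level B3LYP-D3(BJ)/def2-SVP and the gas phase apply to every barrier here; zero-point-corrected means that the zero-point energy of the harmonic vibrations is added to the electronic energy. In electronic energy the calculation gives 25.7 kcal/mol for the 4-(dimethylamino)phenyl member and 23.4 kcal/mol for the tert-butoxy member; the gap is 2.3 kcal/mol, and the lower barrier is the tert-butoxy member's. In the zero-point-corrected energy the barrier is 24.1 kcal/mol for the 4-(dimethylamino)phenyl member and 21.8 kcal/mol for the tert-butoxy member: the tert-butoxy member has the lower barrier, by 2.3 kcal/mol. From electronic energy to the zero-point-corrected energy the 4-(dimethylamino)phenyl member's barrier moves by -1.6 kcal/mol and the tert-butoxy member's by -1.6 kcal/mol; the gap, the tert-butoxy member's barrier less the 4-(dimethylamino)phenyl member's, stays at -2.3 kcal/mol: unchanged to the tenth. Among 177 counted pairs that 120 reactions of the class form, a single barrier moves by a median of 1.8 kcal/mol, the gap of a pair by a median of 0.1 kcal/mol, signs left aside; eight of ten gaps stay within 0.3 kcal/mol; the order that is called in electronic energy, in 110 pairs, stands in the zero-point-corrected energy in 109, is turned round in none and is too close to call in 1; this pair is among those counted. If a further pair of this class is in question, the gap in the zero-point-corrected energy is estimated as the gap in electronic energy, plus or minus 0.3 kcal/mol in eight cases of ten; against a gap's 0.1 kcal/mol, a barrier's own median move is 1.8 kcal/mol: twice as much or more; what is counted is what the change of the kind of energy does to a pair's gap, not the error of the harmonic treatment. This pair's own move of the gap, 0.0 kcal/mol, lies within the 0.3 kcal/mol that covers eight cases of ten; the tert-butoxy member has the lower barrier in electronic energy and in the zero-point-corrected energy alike: the order holds.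

How often such an estimate holds was counted on some computed cases of the class; for further cases it may hold less often.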